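`COC(=O)[C:3]1=[C:7](C(F)(F)F)[C@@H:4]2[C:9](F)=[CH:2][C@H:5]1[C:10](=O)[O:11]2`

C5-C10 and C4-O11 are the two bonds that have to break in `COC(=O)[C:3]1=[C:7](C(F)(F)F)[C@@H:4]2[C:9](F)=[CH:2][C@H:5]1[C:10](=O)[O:11]2>>O=[C:10]=[O:11].COC(=O)[c:3]1[cH:5][cH:2][c:9](F)[cH:4][c:7]1C(F)(F)F`.

As drawn, from left to right, this step is a retro-Diels-Alder loss of carbon dioxide from the bicyclic adduct of a 2-pyrone and an alkyne.

What is the starting molecule, then? Its skeleton is a six-membered carbon ring of C3, C7, C4, C9, C2 and C5, with C4 and C5 as the bridgeheads. A lactone bridge of two atoms, C10 and O11, spans them: C5 holds the carbonyl carbon C10, and C4 holds the oxygen O11. C4 is also bonded to C7 and C9, and C5 to C3 and C2.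

What sits on the ring carbons? C3 and C7 share one double bond; C3 carries the methyl ester group and C7 the trifluoromethyl group. C9 and C2 share the other double bond; C9 carries a fluorine and C2 a hydrogen. Each bridgehead carries one hydrogen as well.

And what is new in the products? You lose the bridge: O11-C10 rises to a double bond, and C10 with its two oxygens is carbon dioxide. The six ring carbons now make up a benzene ring, in which C4 and C5 bear nothing beyond their hydrogens.

In this class one molecule passes through the saddle point; level, geometries and harmonic frequencies: B3LYP-D3(BJ)/def2-SVP, gas phase; both barriers count from the reactant at its lowest located minimum.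

Zero-point energy is what a molecule's vibrations keep at absolute zero; a barrier takes in its change from starting point to saddle point.

The electronic barrier of this step, 16.7 kcal/mol, becomes 14.8 kcal/mol with zero-point energy: the correction amounts to -1.9 kcal/mol.

Four in five of 356 counted steps of the class show a correction from -1.9 kcal/mol to -1.5 kcal/mol, median -1.7 kcal/mol; this step's correction lies at the lower end of that range.

A margin of 0.2 kcal/mol around the electronic barrier less 1.7 kcal/mol took in at least four in five of these steps: keep it for a further step.

16.7 kcal/mol less 1.7 kcal/mol leaves 15.0 kcal/mol; computed: 14.8 kcal/mol; the gap, 0.2 kcal/mol, lies inside the margin.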